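Student: People quote several numbers for the barrier of one step. Which one is the barrier?

Tutor: Let us take a single case and begin with the structures as drawn: `C[C:6]#[N+:4][O-:7].[CH2:2]=[O:8]>>C[C:6]1=[N:4][O:7][CH2:2][O:8]1`. On the left, C6 carries a methyl group and is triple-bonded to N4. N4 bears a formal positive charge and is joined to O7, which bears a formal negative charge. In the partner, C2 is a methylene end, double-bonded to O8. Two bonds form, C6-O8 and O7-C2, and a ring of five atoms closes. O8-C2 drops to a single bond, and C6-N4 is drawn as a double bond in the product.

As drawn, from left to right, this step is a 1,3-dipolar cycloaddition of a nitrile oxide to a carbonyl group.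

Two questions are open. How high is the saddle point? And what becomes of that height as we move from one kind of energy to the next?

One convention comes before any number: barriers are counted from the separated molecules; unless something else is named they are given in electronic energy, in the gas phase, at ωB97M-V/def2-TZVP//B3LYP-D3(BJ)/def2-SVP. On that footing, the calculation finds a barrier of 8.6 kcal/mol in electronic energy above the separated molecules at ωB97M-V/def2-TZVP//B3LYP-D3(BJ)/def2-SVP in the gas phase.

Now we climb the ladder of energies, one rung at a time. Zero-point energy is the vibrational energy that a molecule retains even in its lowest vibrational state. With this term, the saddle point stands at a barrier of 10.6 kcal/mol in electronic energy with zero-point energy above the separated molecules at ωB97M-V/def2-TZVP//B3LYP-D3(BJ)/def2-SVP in the gas phase. Seen as a shift, going from electronic energy to electronic energy with zero-point energy at B3LYP-D3(BJ)/def2-SVP in the gas phase raises the barrier, counted from the separated molecules, by 2.0 kcal/mol.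

Enthalpy is the next rung. Here the step has a barrier of 9.5 kcal/mol in enthalpy above the separated molecules at ωB97M-V/def2-TZVP//B3LYP-D3(BJ)/def2-SVP in the gas phase. As a shift, going from electronic energy to enthalpy at B3LYP-D3(BJ)/def2-SVP in the gas phase moves the barrier, counted from the separated molecules, by 0.8 kcal/mol, which counts as about the same.

Free energy comes after that. The same saddle point now carries a barrier of 20.5 kcal/mol in free energy (harmonic, 1 atm) above the separated molecules at ωB97M-V/def2-TZVP//B3LYP-D3(BJ)/def2-SVP in the gas phase. Seen as a shift, going from electronic energy to free energy (harmonic, 1 atm) at B3LYP-D3(BJ)/def2-SVP in the gas phase raises the barrier, counted from the separated molecules, by 11.8 kcal/mol.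

The treatment of the low modes is a further choice. With it, the step has a barrier of 20.7 kcal/mol in free energy (low modes after Grimme, 1 atm) above the separated molecules at ωB97M-V/def2-TZVP//B3LYP-D3(BJ)/def2-SVP in the gas phase.

The standard state is the last choice, and it applies to both treatments. The harmonic treatment then yields a barrier of 18.6 kcal/mol in free energy (harmonic, 1 M) above the separated molecules at ωB97M-V/def2-TZVP//B3LYP-D3(BJ)/def2-SVP in the gas phase. The other treatment yields a barrier of 18.8 kcal/mol in free energy (low modes after Grimme, 1 M) above the separated molecules at ωB97M-V/def2-TZVP//B3LYP-D3(BJ)/def2-SVP in the gas phase.

So much for the saddle point; now for where the step leads. The step has a reaction energy in electronic energy between the minima at the two ends of the path at ωB97M-V/def2-TZVP//B3LYP-D3(BJ)/def2-SVP in the gas phase that comes to -38.6 kcal/mol. The calculation also shows a reaction energy in electronic energy between the minima at the two ends of the path at B3LYP-D3(BJ)/def2-SVP in the gas phase that comes to -30.3 kcal/mol.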